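This case begins with a ring whose substituents can all be read from the drawing. The reactant `CC1=C(C)CC(=O)C1` is a five-membered ring. Its labelled form, `C[C:9]1=[C:8](C)[CH2:4][C:6](=[O:7])[CH2:1]1`, puts the carbonyl group at C6, with O7 as the carbonyl oxygen. C6 has a methylene group on each side, C1 and C4. C1 is bonded in turn to C9, and C4 to C8. C8 and C9 are the two carbons of the ring double bond, and each of them bears one methyl group. No other group stands on the ring.

The step as drawn is `C[C:9]1=[C:8](C)[CH2:4][C:6](=[O:7])[CH2:1]1>>C[C:9]([C:8](C)=[CH2:4])=[CH2:1].[C-:6]#[O+:7]`. On the right stand the open chain `[CH2:1]=[C:9](C)[C:8](=[CH2:4])C` and the small molecule `[C-]#[O+]`. The methyl groups stay on C8 and C9, which become the two inner carbons of the chain, while C1 and C4 become its two terminal methylene carbons. The step drawn here, read from left to right, is a cheletropic loss of carbon monoxide from a cyclic ketone to a diene.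

Setting the two sides against each other shows which bonds must change. C4-C6 and C1-C6 break, and both of them end at the carbonyl carbon. C4-C8 and C9-C1 rise to double bonds, and C8-C9 drops to a single bond. C6-O7, drawn double in the ring, is drawn triple on the right. No bond in this list joins two atoms that were unbonded on the left.

From these structures alone, what would the step look like? The forecaster reasoned that C1 and C4 were equivalent methylene carbons. It argued that nothing electronically would distinguish one breaking bond from the other. Both bonds should then lengthen in step, with neither ahead of the other. The forecaster judged that breaking two carbon-carbon bonds to a carbonyl carbon would be costly, and it expected the price to show in the barrier. The transition state should then sit near the middle of the path, with both bonds stretched. The forecaster pictured a single concerted stage through one transition state, and it expected no intermediate along the way.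

The path can now be followed from the reactant end, with the two bonds to C6 as the thing to watch. Unless something else is named, an energy here is an electronic energy at B3LYP-D3(BJ)/def2-SVP in the gas phase, and a barrier is counted from the minimum at the reactant end of the path. Bond orders are Wiberg bond orders in the IAO basis. The near end of the stretch comes next, with that pair of bonds in view. At 1% of the stretch of the path in which the bonds change the electronic energy at B3LYP-D3(BJ)/def2-SVP in the gas phase is 19.9 kcal/mol above the minimum at the reactant end of the path, with C4-C6 at 1.58 Å (bond order 0.91), C1-C6 at 1.58 Å (0.91).

Where, then, is the highest point of the path? The transition state lies at 51% of the stretch of the path in which the bonds change. The blind forecast that the transition state would be central holds: judged by how far the bond changes have come, the transition state is central.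

How high does the climb go? The calculation puts it at a barrier of 56.3 kcal/mol in electronic energy above the minimum at the reactant end of the path at B3LYP-D3(BJ)/def2-SVP in the gas phase. Beside it stands a barrier of 58.5 kcal/mol in electronic energy above the minimum at the reactant end of the path at ωB97M-V/def2-TZVP//B3LYP-D3(BJ)/def2-SVP in the gas phase. The blind forecast of 52.0 kcal/mol for the barrier in electronic energy above the minimum at the reactant end of the path at B3LYP-D3(BJ)/def2-SVP in the gas phase lies 4.3 kcal/mol under the calculated value.

The next matter is the two breaking bonds set against each other. How do their changes run along the stretch? C4-C6 reaches half of its change at 46% of the stretch of the path in which the bonds change, and C1-C6 reaches half of its change at 46% of that stretch. C4-C6 and C1-C6 are about equally far along at the transition state. On sequence, the blind forecast that the two bonds would change together along the path holds: along the path C4-C6 and C1-C6 change together. For the shape of the profile, the forecast that the path would run in one stage holds: the path has a single stage.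

What remains to be seen is the molecule at the saddle point itself: how long the two bonds to C6 have become, and what bond order each retains. At 51% of the stretch of the path in which the bonds change the electronic energy at B3LYP-D3(BJ)/def2-SVP in the gas phase is 56.3 kcal/mol above the minimum at the reactant end of the path, with C4-C6 at 2.10 Å (bond order 0.42), C1-C6 at 2.10 Å (0.42). At 51% of that stretch the path is not yet at its end: the energy there lies 25.0 kcal/mol above the minimum at the product end of the path. The drawn step carries a 31.3 kcal/mol reaction energy in electronic energy between the minima at the two ends of the path at B3LYP-D3(BJ)/def2-SVP in the gas phase. This step's reaction energy is better taken from ωB97M-V/def2-TZVP, which on the same geometries gives +26.3 kcal/mol.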